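`C[N:5]=[N+:3]=[N-:6].Fc1cc(F)cc([C:2]#[CH:7])c1`

The bonds to be made are N5-C7 and N6-C2, and the bonds drawn as multiple that take part are N5-N3, N3-N6 and C7-C2: `C[N:5]=[N+:3]=[N-:6].Fc1cc(F)cc([C:2]#[CH:7])c1>>C[n:5]1[n:3][n:6][c:2](-c2cc(F)cc(F)c2)[cH:7]1`. As drawn, from left to right, this step is a 1,3-dipolar cycloaddition of an azide to an alkyne. In the azide, N5 carries the methyl group and is doubly bonded to the central atom N3, which has a formal positive charge; N3 is doubly bonded in turn to the terminal atom N6, which has a formal negative charge. The alkyne has the triple bond C7-C2: C7 is the terminal carbon and carries a hydrogen, and C2 carries a benzene ring with fluorine atoms at the two positions meta to the alkyne. N5-C7 joins the methyl-bearing nitrogen of the azide to the terminal alkyne carbon, and N6-C2 joins the terminal nitrogen to the ring-bearing alkyne carbon. The product contains a new five-membered ring of N5, N3, N6, C2 and C7 and carries no formal charges. N5 is now bonded to the methyl carbon, N3 and C7, and N6 to N3 and C2. The two barriers told here count from the separated molecules; in this class two molecules meet at the saddle point; all at B3LYP-D3(BJ)/def2-SVP in the gas phase, the geometries and harmonic frequencies too. No vibration is ever at rest; what all of them keep at absolute zero is the zero-point energy, and its change enters the barrier. The electronic barrier of this step, 14.5 kcal/mol, becomes 15.1 kcal/mol with zero-point energy: the correction amounts to +0.6 kcal/mol. 177 steps counted for the class: a median correction of +0.7 kcal/mol, four in five between +0.5 kcal/mol and +0.9 kcal/mol; this step's correction lies inside that range. The rule to carry over: electronic barrier plus 0.7 kcal/mol gives the barrier with zero-point energy, within 0.2 kcal/mol for at least four in five counted steps. 14.5 kcal/mol plus 0.7 kcal/mol makes 15.2 kcal/mol; computed: 15.1 kcal/mol; the gap, 0.1 kcal/mol, lies inside the margin.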